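The forecaster thought at once of a thermal hydrogen shift across a conjugated diene set in a ring. I keep that in mind and read the structures for myself.

The reactant is `FC(F)(F)O[C:8]1=[CH:1][CH:2]=[CH:6]C[CH2:3]1`. It is a six-membered ring. C3 is a saturated ring carbon next to C8, and it carries H3. C8 also carries the oxygen of the trifluoromethoxy group. The drawn double bonds lie between C8 and C1 and between C2 and C6. The product is `FC(F)(F)O[C:8]1=[CH:3]C[CH2:6][CH:2]=[CH:1]1`. There the former H3 stands on C6. I list the changes. H3-C3 breaks. H3-C6 forms. C3-C8 rises to a double bond, and so does C1-C2. C8-C1 drops to a single bond, and so does C2-C6. The diene has moved one place round the ring.

Now the forecast, step by step. The forecaster reasoned that the hydrogen would travel with its bonding pair through a cyclic array of six electrons, with no radical or ionic intermediate on the way. It mistook the substituted carbon for a diene terminus on both sides, though in the product it is an inner carbon of the diene, and so reasoned that the two sides should lie close in energy. The forecaster judged that the substituent should act only weakly on the two carbons where the hydrogen leaves and arrives. From this supposed likeness of the two sides it expected the hydrogen to sit roughly midway at the saddle point, with two equal, stretched partial bonds. The transition state should then be central. On the barrier, the forecaster argued that the ring would keep the two termini close, which should help the shift. It also thought that the bridged, partly bonded hydrogen would still cost a good deal of energy.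

I go to the geometry. Where is H3 at the saddle point? The optimised structure has H3-C6 at 1.51 Å at the transition state. On that distance, the forecast of 1.43 Å for H3-C6 came out 0.08 Å too short, which counts as a hit. The bond being given up comes next, and the saddle point shows H3-C3 at 1.52 Å. The forecast of 1.43 Å for H3-C3 came out 0.09 Å too short, which counts as a hit.

How far along is the exchange? A convention comes in here: bond orders are Wiberg bond orders in the IAO basis and charges are IAO charges, at B3LYP-D3(BJ)/def2-SVP. In these terms, H3-C6 has covered 47% of the way to its product bond order at the transition state, and H3-C3 has covered 54% of the way to its product bond order. The mean is my next check: on average the two forming and breaking bonds stand at 50% of their change in bond order. Concerning the place of the saddle point on the path, the blind forecast that the transition state would be central holds: the transition state is central.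

Only the height is left. I fix the terms of the energies: energies are given in free energy (low modes after Grimme, 1 M) at ωB97M-V/def2-TZVP//B3LYP-D3(BJ)/def2-SVP in the gas phase, unless something else is named, and a barrier is counted from the reactant at its lowest located minimum. The climb comes out as a 43.1 kcal/mol barrier in free energy (low modes after Grimme, 1 M) above the reactant at its lowest located minimum at ωB97M-V/def2-TZVP//B3LYP-D3(BJ)/def2-SVP in the gas phase. Against this number, the blind forecast of 36.0 kcal/mol for the barrier in free energy (low modes after Grimme, 1 M) above the reactant at its lowest located minimum at ωB97M-V/def2-TZVP//B3LYP-D3(BJ)/def2-SVP in the gas phase came out 7.1 kcal/mol too low.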